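Which bonds are made and broken in `CO/[C:1]([CH:2]=[CH2:6])=[CH:8]/[C:4](C)=[C:3]=O>>CO[C:1]1=[CH:2][CH2:6][C:3](=O)[C:4](C)=[CH:8]1`? I commit to the drawing. C3-C6 forms, and that closes the ring. No bond breaks. Around the ring, double bonds move. C3-C4 drops to a single bond, C8-C1 drops to a single bond, and C2-C6 drops to a single bond. C4-C8 rises to a double bond, and C1-C2 rises to a double bond. The methoxy group stands on C1 and the methyl group on C4. The product ring holds six carbon atoms. The step drawn here, read from left to right, is a six-electron ring closure of a dienylketene to a cyclohexa-2,4-dienone.

Now I want the barrier, and I have to pin down what that word means. How high is the climb? In which kind of energy do I quote it? From which point do I count? I settle the convention: unless something else is named, barriers are counted from the reactant at its lowest located minimum and given in electronic energy, in the gas phase, at ωB97M-V/def2-TZVP//B3LYP-D3(BJ)/def2-SVP. On that convention the calculation gives a barrier that comes to 16.1 kcal/mol above the reactant at its lowest located minimum, in electronic energy at ωB97M-V/def2-TZVP//B3LYP-D3(BJ)/def2-SVP in the gas phase. That is my baseline.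

I go through the kinds of energy one at a time. With zero-point energy in, I reach a barrier that comes to 15.6 kcal/mol above the reactant at its lowest located minimum, in electronic energy with zero-point energy at ωB97M-V/def2-TZVP//B3LYP-D3(BJ)/def2-SVP in the gas phase. Enthalpy is the next rung, and the computed step carries a barrier that comes to 14.9 kcal/mol above the reactant at its lowest located minimum, in enthalpy at ωB97M-V/def2-TZVP//B3LYP-D3(BJ)/def2-SVP in the gas phase. I note the shift as well: the barrier, counted from the reactant at its lowest located minimum, falls by 1.2 kcal/mol when enthalpy takes the place of electronic energy at B3LYP-D3(BJ)/def2-SVP in the gas phase. Free energy comes after that, and here I write down a barrier that comes to 17.0 kcal/mol above the reactant at its lowest located minimum, in free energy (harmonic, 1 atm) at ωB97M-V/def2-TZVP//B3LYP-D3(BJ)/def2-SVP in the gas phase. Then I change the treatment of the low modes, and the computed step has a barrier that comes to 16.6 kcal/mol above the reactant at its lowest located minimum, in free energy (low modes after Grimme, 1 atm) at ωB97M-V/def2-TZVP//B3LYP-D3(BJ)/def2-SVP in the gas phase. I note this shift too: the barrier, counted from the reactant at its lowest located minimum, moves by 0.5 kcal/mol when free energy (low modes after Grimme, 1 atm) takes the place of electronic energy at B3LYP-D3(BJ)/def2-SVP in the gas phase: the two values count as about the same.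

One term remains. The standard state is the reference concentration at which every dissolved species is taken to stand when its free energy is quoted. Moving the harmonic free energy to that reference, I write a barrier that comes to 17.0 kcal/mol above the reactant at its lowest located minimum, in free energy (harmonic, 1 M) at ωB97M-V/def2-TZVP//B3LYP-D3(BJ)/def2-SVP in the gas phase. Back with the treated low modes, I write a barrier that comes to 16.6 kcal/mol above the reactant at its lowest located minimum, in free energy (low modes after Grimme, 1 M) at ωB97M-V/def2-TZVP//B3LYP-D3(BJ)/def2-SVP in the gas phase.

From where is the barrier counted? A single molecule reacts here, so separated partners play no part. Up to now every count has started from the reactant at its lowest located minimum. The minimum at the reactant end of the path is a starting point of its own. Counted from it, I take from the calculation a barrier that comes to 12.8 kcal/mol above the minimum at the reactant end of the path, in electronic energy at ωB97M-V/def2-TZVP//B3LYP-D3(BJ)/def2-SVP in the gas phase.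

Last, where does the step lead? The closure has a reaction energy of -31.7 kcal/mol between the minima at the two ends of the path, in electronic energy at B3LYP-D3(BJ)/def2-SVP in the gas phase. The step has a reaction energy of -30.9 kcal/mol between the minima at the two ends of the path, in electronic energy at ωB97M-V/def2-TZVP//B3LYP-D3(BJ)/def2-SVP in the gas phase.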